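Student: When a paper quotes a barrier for a step like this one, how far does that number depend on the level at which it was evaluated?

Tutor: Let us start with the molecule, `N[N:9](N)[CH2:3][NH:4][CH3:6]`, and read what is attached to what. C3 is a methylene carbon that sits between two nitrogens. On one side it is bonded to N9, a nitrogen that carries two amino groups. On the other side it is bonded to N4, a nitrogen with one hydrogen and the methyl carbon C6. The products are `[NH:4]=[CH2:3]` and `N[N:9](N)[CH3:6]`. Comparing the two sides tells us what must happen. The methyl carbon ends up on N9, so C6-N9 forms. It leaves its old nitrogen, so C6-N4 breaks. The methylene carbon lets go of the nitrogen bearing the amino groups, so C3-N9 breaks. What stays behind is the pair C3 and N4, and C3-N4 rises to a double bond. At the saddle point the reacting atoms C3, N4, C6 and N9 form a ring of four atoms.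

Now the convention, which has to be fixed ahead of any energy: barriers are counted from the minimum at the reactant end of the path; unless something else is named they are given in electronic energy, in the gas phase, at B3LYP-D3(BJ)/def2-SVP. The saddle point and the minima on both sides were optimised at that level, and every other level is a single point on those structures.

How high is the climb at the geometry's own level? The calculation gives a barrier of 87.6 kcal/mol in electronic energy above the minimum at the reactant end of the path at B3LYP-D3(BJ)/def2-SVP in the gas phase. And where does the path end? Here the result is a 13.7 kcal/mol reaction energy in electronic energy between the minima at the two ends of the path at B3LYP-D3(BJ)/def2-SVP in the gas phase.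

What does the dispersion term contribute? With the term left out we have a barrier of 89.4 kcal/mol in electronic energy above the minimum at the reactant end of the path at B3LYP/def2-SVP//B3LYP-D3(BJ)/def2-SVP in the gas phase. Stated as a shift, at B3LYP-D3(BJ)/def2-SVP, in electronic energy, the D3(BJ) dispersion term lowers the barrier, counted from the minimum at the reactant end of the path, by 1.8 kcal/mol. For the two ends of the path this level yields a 12.8 kcal/mol reaction energy in electronic energy between the minima at the two ends of the path at B3LYP/def2-SVP//B3LYP-D3(BJ)/def2-SVP in the gas phase.

Next comes a level that differs from the geometry's own in functional and in basis set. It returns a barrier of 91.9 kcal/mol in electronic energy above the minimum at the reactant end of the path at M06-2X/def2-TZVP//B3LYP-D3(BJ)/def2-SVP in the gas phase. Against the starting level, in electronic energy in the gas phase, the change from B3LYP-D3(BJ)/def2-SVP to M06-2X/def2-TZVP//B3LYP-D3(BJ)/def2-SVP raises the barrier, counted from the minimum at the reactant end of the path, by 4.3 kcal/mol. Its value for the whole step is a 15.2 kcal/mol reaction energy in electronic energy between the minima at the two ends of the path at M06-2X/def2-TZVP//B3LYP-D3(BJ)/def2-SVP in the gas phase.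

One level remains. For the climb it has a barrier of 90.4 kcal/mol in electronic energy above the minimum at the reactant end of the path at ωB97M-V/def2-TZVP//B3LYP-D3(BJ)/def2-SVP in the gas phase, and for the step as a whole a 14.3 kcal/mol reaction energy in electronic energy between the minima at the two ends of the path at ωB97M-V/def2-TZVP//B3LYP-D3(BJ)/def2-SVP in the gas phase. As for the shift, in electronic energy in the gas phase, the change from B3LYP-D3(BJ)/def2-SVP to ωB97M-V/def2-TZVP//B3LYP-D3(BJ)/def2-SVP raises the barrier, counted from the minimum at the reactant end of the path, by 2.8 kcal/mol.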